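In `N#CC[C:2](=[CH2:8])[N-:7][N+:3]#[C:9]c1ccccc1>>N#CC[C:2]1=[N:7][N:3]=[C:9](c2ccccc2)[CH2:8]1`, a phenyl ring sits on C9 and a cyanomethyl group sits on C2. C2 is also joined to N7 and, by a double bond, to the terminal methylene carbon C8. The reactant is an open chain that runs from C8 through C2, N7 and N3 to C9. Its formal charges stand on the two nitrogens, negative on N7 and positive on N3, and N3 is triply bonded to C9. C8 and C9 are the two ends of this chain. The one bond drawn as new is C9-C8, which forms between these ends and closes the chain on itself. In the same step, C2-C8 drops to a single bond, N7-C2 rises to a double bond, and C9-N3 drops to a double bond. The product is a neutral molecule, and its new ring has five atoms. C8 now stands as a methylene carbon between C2 and C9.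

For this reaction's class there is a card (a summary in numbers, counted over reactions of one class), made from 34 reactions that we computed ourselves; as drawn, each is a 1,5-electrocyclisation of an N-vinyl nitrile imine; these reactions all start from an N-vinyl nitrile imine with phenyl on the nitrile carbon and a group on the vinyl carbon that bears nitrogen. Electronic energies throughout, at ωB97M-V/def2-TZVP//B3LYP-D3(BJ)/def2-SVP in the gas phase; barriers are measured from the minimum at the reactant end of the path. The card's median barrier is 13.3 kcal/mol, and eight of ten of its barriers lie between 11.8 kcal/mol and 14.4 kcal/mol. For a member left out, the estimate by the others' median lies 0.8 kcal/mol from its calculated barrier on the mean; it comes within two kcal/mol for 91% of the members. Estimated from the other members alone, this reaction's barrier is 13.3 kcal/mol. Computed for this reaction itself, the barrier is 14.7 kcal/mol. This barrier lies over the upper end of the span in which eight of ten of the card's barriers lie. The estimate is 1.4 kcal/mol too low; this miss is larger than the card's mean error, 0.8 kcal/mol. At the saddle point, in eight of ten of the card's reactions C9-C8 measures between 2.39 Å and 2.45 Å; the card's estimate is 2.42 Å, the calculated length 2.38 Å.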